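I start with the drawing, `O=[N:7][N:1](O)[C:4](=O)[CH3:8]`. N1 sits in the middle. It carries a hydroxyl group, the nitroso nitrogen N7 and the carbonyl carbon C4. C4 in turn carries the methyl carbon C8. N7 has its own oxygen and nothing else.

Now the products, `O=[N:7][CH3:8]` and `O=[C:4]=[N:1]O`. The methyl carbon ends up on N7. So C8-N7 forms. C8-C4 breaks. N1-N7 breaks. C4 stays attached to N1 and to its oxygen. The reacting atoms C8, C4, N1 and N7 form a ring of four atoms at the transition state.

What would one expect from that alone? The forecaster reasoned that a methyl group should bridge two centres poorly in such a four-atom ring. It reasoned that the partial bonds to C8 would therefore be long and weak. The forecaster thought that the bond between the two nitrogens should be weak and cheap to stretch, so it expected this bond to lengthen at the outset. It expected C8-C4 to stretch next, and it expected C8-N7 to form only once the methyl had largely left C4. The forecaster concluded that C8-C4 would change before C8-N7. It expected a late transition state. It pictured a path in two recognisable stages through one transition state. The forecaster judged that the geometric demand of the methyl transfer should keep the barrier high.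

Now I walk the path. I fix my conventions before any number. For energies, the level is B3LYP-D3(BJ)/def2-SVP in the gas phase and the energies are given in electronic energy, unless something else is named; a barrier is counted from the minimum at the reactant end of the path. For bonds, bond orders are Wiberg bond orders in the IAO basis.

I stop in the middle of the stretch and look at all three bonds of the ring that form or break. 50% into the stretch of the path in which the bonds change, the electronic energy at B3LYP-D3(BJ)/def2-SVP in the gas phase stands at 44.6 kcal/mol above the minimum at the reactant end of the path; C8-N7 is 2.38 Å long (bond order 0.05), C8-C4 is 1.64 Å long (0.90), N1-N7 is 1.94 Å long (0.55).

Which of the two bonds at N7 moves ahead of the other? The calculation says that along the path C8-N7 lags behind N1-N7. On the other pair, the two bonds at C8, the blind forecast that C8-C4 would change before C8-N7 along the path has the numbers leaning for it: the bond orders put C8-C4 ahead, though the lead is not wide enough on every measure for a firm call.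

Next I want the top of the path. Where is it? The transition state comes at 72% of the stretch of the path in which the bonds change. Concerning its position, the blind forecast that the transition state would be late holds: judged by how far the bond changes have come, the transition state is late.

I step just past the top and look at the methyl carbon between C4 and N7. 75% into the stretch of the path in which the bonds change, the electronic energy at B3LYP-D3(BJ)/def2-SVP in the gas phase stands at 73.4 kcal/mol above the minimum at the reactant end of the path; C8-N7 is 2.07 Å long (bond order 0.55), C8-C4 is 2.24 Å long (0.22), N1-N7 is 2.07 Å long (0.26).

Does the path show separate stages? The blind forecast that the path would run in two stages does not hold: the path runs in one stage.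

Now the height. The path's own top gives a barrier in electronic energy above the minimum at the reactant end of the path at B3LYP-D3(BJ)/def2-SVP in the gas phase that comes to 74.1 kcal/mol. A second level on the same geometries yields a barrier in electronic energy above the minimum at the reactant end of the path at ωB97M-V/def2-TZVP//B3LYP-D3(BJ)/def2-SVP in the gas phase that comes to 80.1 kcal/mol. For the height itself, the blind forecast of 40.0 kcal/mol for the barrier in electronic energy above the minimum at the reactant end of the path at B3LYP-D3(BJ)/def2-SVP in the gas phase came out 34.1 kcal/mol too low.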